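The bonds to be made in `C[c:6]1[n:11][n:1][cH:4][n:3][n:9]1.C[Se][CH:8]=[CH2:7]>>C[Se][C@H:8]1[C@H:4]2[N:1]=[N:11][C@:6](C)([N:9]=[N:3]2)[CH2:7]1` are C6-C7 and C4-C8, two new carbon-carbon bonds, and as drawn the reaction breaks none outright. The remaining changes are changes of bond order. C7-C8 drops to a single bond. N9-N3 and N11-N1 each rise to a double bond. C6-N9, C6-N11, N3-C4 and N1-C4 each drop to a single bond.

The step drawn here, read from left to right, is a Diels-Alder reaction of an azine with an alkene.

The partner `C[c:6]1[n:11][n:1][cH:4][n:3][n:9]1` is a six-membered ring with four nitrogen atoms. Around that ring the atoms run C6, N11, N1, C4, N3, N9; C6 carries the methyl group and C4 a hydrogen. The partner `[CH2:7]=[CH:8][Se]C` has a carbon-carbon double bond between C8 and C7: C8 carries the selenium atom with its methyl group, and C7 is the methylene end. In the drawn product `C[Se][C@@H:8]1[CH2:7][C@:6]2(C)[N:11]=[N:1][C@H:4]1[N:3]=[N:9]2`, C6 is joined to C7, N9, N11 and its methyl group, while C4 is joined to C8, N3, N1 and its hydrogen. The selenium group stays on C8.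

The structures leave several matters open. How high is the barrier? Where on the path does the transition state lie? How many stages does the path have? And do C6-C7 and C4-C8 change together or one after the other?

For the energies that come, unless something else is named, an energy here is an electronic energy at B3LYP-D3(BJ)/def2-SVP in the gas phase, and a barrier is counted from the complex of the two partners. For the bonds, the bond orders are of Wiberg's kind, in the IAO basis.

The two gaps to watch are C6-C7 and C4-C8, each between a ring carbon and a carbon of the alkene. 4% into the stretch of the path in which the bonds change, the electronic energy at B3LYP-D3(BJ)/def2-SVP in the gas phase stands at 6.7 kcal/mol above the complex of the two partners; C6-C7 is 2.56 Å long (bond order 0.06), C4-C8 is 2.68 Å long (0.05).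

The same two gaps, and the energy beside them, are what to read at the next point of interest. 51% into that stretch the energy stands at 18.1 kcal/mol; C6-C7 is 2.07 Å long (bond order 0.41), C4-C8 is 2.22 Å long (0.32). At 51% of that stretch the path is not yet at its end: the energy there lies 32.0 kcal/mol above the minimum at the product end of the path. The step carries a reaction energy in electronic energy between the minima at the two ends of the path at B3LYP-D3(BJ)/def2-SVP in the gas phase that comes to -13.9 kcal/mol.

How high, then, is the barrier between the two ends? The climb comes to an 18.1 kcal/mol barrier in electronic energy above the complex of the two partners at B3LYP-D3(BJ)/def2-SVP in the gas phase. Beside it stands a 20.4 kcal/mol barrier in electronic energy above the complex of the two partners at ωB97M-V/def2-TZVP//B3LYP-D3(BJ)/def2-SVP in the gas phase.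

The place of the saddle point on the path is the next matter. The transition state comes at 53% of the stretch of the path in which the bonds change. As for its character, judged by how far the bond changes have come, the transition state is central.

What of the number of stages? The path has a single stage.

That leaves the two new bonds, and the point on the path at which each reaches its midpoint. C6-C7 is half changed at 55% of the stretch of the path in which the bonds change, and C4-C8 is half changed at 64% of that stretch. B3LYP-D3(BJ)/def2-SVP puts this step's reaction energy too high: on the same geometries ωB97M-V/def2-TZVP gives -19.1 kcal/mol.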